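`Fc1ccc([N:3]=[N+:1]=[N-:5])cc1.Br[C:7]#[CH:6]>>Fc1ccc(-[n:3]2[n:1][n:5][c:7](Br)[cH:6]2)cc1`

`Fc1ccc([N:3]=[N+:1]=[N-:5])cc1.OC[C:7]#[CH:6]>>OC[c:7]1[n:5][n:1][n:3](-c2ccc(F)cc2)[cH:6]1`

The pair shown is made of two reactions of a single class: from left to right as drawn, a 1,3-dipolar cycloaddition of an azide to an alkyne each time.

The single change between the two structures is the group on C7: a bromine atom in the bromo member, a hydroxymethyl group in the hydroxymethyl member. On the left-hand side of each reaction stand two separate molecules. One is the azide, a chain of the nitrogens N3, N1 and N5, with the fluorophenyl ring on N3. The other is a terminal alkyne, whose triple bond joins C6, which carries hydrogen, to C7, which carries the changed group. On the right-hand side of each reaction stands one molecule, with a five-membered ring of N3, N1, N5, C7 and C6. In both members, the two bonds that the right-hand side has and the left-hand side lacks are N3-C6 and N5-C7. No link between two atoms is gone: the triple bond C6-C7 is now a ring bond, and N1-N5, the end of the azide chain, is a ring bond too. The changed group sits directly on C7, an atom that takes a new bond: on an alkyne carbon on the left, on a ring carbon between N5 and C6 on the right. The bromine is bonded to C7 itself; the hydroxymethyl group is bonded to C7 through its carbon, and its oxygen is one atom removed from C7.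

Reactants and products keep the structures optimised at B3LYP-D3(BJ)/def2-SVP, where their harmonic frequencies are computed as well; what is compared throughout is the reaction energy at B3LYP-D3(BJ)/def2-SVP in the gas phase; lower means further towards the negative; at 1.0 kcal/mol or less apart, two reaction energies are too close to call; for both members the reaction energy is taken between the separate, relaxed molecules of the two sides, right-hand side less left-hand side; the conditions behind a free energy are an ideal gas at 1 atm for each molecule, and 298.15 K; two molecules end as one in both reactions: translation and rotation are given up for vibration, a loss of entropy that the free energy counts and the electronic energy does not.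

Taken in electronic energy, the reaction energy is -74.1 kcal/mol in the bromo member's case and -73.4 kcal/mol in the hydroxymethyl member's: a difference of 0.7 kcal/mol, too close to call.

In free energy the bromo member shows a reaction energy of -57.9 kcal/mol, the hydroxymethyl member one of -55.7 kcal/mol; the bromo member's reaction energy is the lower of the two, by 2.2 kcal/mol.

The difference, the hydroxymethyl member's reaction energy less the bromo member's, is itself a reaction energy: that of a formal exchange, the hydroxymethyl member's reaction run forwards and the bromo member's run backwards.

The shifts from electronic energy to free energy are +16.2 kcal/mol (the bromo member) and +17.7 kcal/mol (the hydroxymethyl member): the difference goes from +0.7 kcal/mol to +2.2 kcal/mol, a change of 1.5 kcal/mol.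

The count for this class covers 420 pairs built from 327 reactions: one reaction energy shifts by 18.2 kcal/mol and a pair's difference by 0.4 kcal/mol (median sizes); in eight pairs out of ten the difference changes by 0.8 kcal/mol at most; a lower member is named in electronic energy in 264 pairs; in free energy that member stays lower in 225, gives way in none, and the call is too close in 39; this pair was itself counted.

Looking ahead to the next pair of this class, the difference in electronic energy serves as the estimate in free energy, to within 0.8 kcal/mol eight times out of ten; the ranking is kept in 225 of 264 ranked pairs; single reaction energies are shifted at least twice as much, 18.2 kcal/mol against 0.4 kcal/mol in the median; whether the harmonic treatment is right in itself, these counts do not say.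

Carried over unchanged, this pair's difference would be off by 1.5 kcal/mol, outside the 0.8 kcal/mol allowed; in electronic energy no lower member can be named, while in free energy the bromo member lies lower.

How often such an estimate holds was counted on some computed cases of the class; for further cases it may hold less often.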